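`[O:4](C)[c:7]1cc(OC)c[cH:8][c:5]1-[n:1]1[c:2]2c(c([nH]c([n:10]2)C)=O)s[c:3]1=[O:6]`

The groups flanking the bond N1-C5 in `[O:4](C)[c:7]1cc(OC)c[cH:8][c:5]1-[n:1]1[c:2]2c(c([nH]c([n:10]2)C)=O)s[c:3]1=[O:6]` come first. Of the four atoms beside the axis, C3 bears a carbonyl oxygen, C2 belongs to a fused ring, C8 bears a hydrogen and C7 bears a methoxy group. The origin of both geometries and energies is the neural network potential OrbMol v2. N1 belongs to a five-membered ring that also holds C2, C3 and a sulfur atom. This ring shares the bond from C2 to the sulfur-bearing carbon with a six-membered ring, which carries N10, a ring nitrogen bearing hydrogen, a carbonyl group and a methyl group. C5 belongs to a benzene ring, and a second methoxy group sits on the carbon opposite C5. The step is the passage of two joined aromatic rings through a common plane. The drawing leaves several questions open. How far do the two ring systems stand from a common plane at each stationary point? Which atoms pass each other on the way through? How near do they come on each edge? Does the bond N1-C5 stretch during the passage, and does the angle at N1 open? What does the passage cost, and how do the two ends compare? Take the geometry first. At the transition state C2 faces C8 and C3 faces C7. A second flat form, C2 beside C7, was left out. The twist about N1-C5 reads 6° at the transition state, against about 85° in the first minimum and about 80° in the second minimum. The torsion C2-N1-C5-C7 measures -179° in the transition state. On the edge where C2 faces C8, the closest contact at the transition state is N10···H8 at 2.04 Å. On the edge where C3 faces C7, the closest contact at the saddle point is O6···O4 at 2.45 Å. N1-C5 is 1.43 Å in the first minimum, 1.46 Å in the transition structure and 1.43 Å in the second minimum. The angle C2-N1-C5 reads 123° at the saddle, against 124° in the first minimum and 124° in the second minimum. The potential imitates ωB97M-V/def2-TZVPD. The energies of the path remain. Numbers mean gas-phase electronic energy, measured from the first minimum. The passage demands a 26.2 kcal/mol barrier. One initial conformer lies behind the barrier. The end lies at 0.0 kcal/mol against the start, which counts as level.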